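`COC(=O)[C:10]1=[C:7](OC(C)=O)[N:8](C)[C:1](=[O:6])[C:4]1=[O:5]>>COC(=O)[C:10](/[C:7](OC(C)=O)=[N:8]/C)=[C:4]=[O:5].[C-:1]#[O+:6]`

`COC(=O)[C:10]1=[C:7](c2ccccc2F)[N:8](C)[C:1](=[O:6])[C:4]1=[O:5]>>COC(=O)[C:10](/[C:7](c1ccccc1F)=[N:8]/C)=[C:4]=[O:5].[C-:1]#[O+:6]`

One class holds both reactions shown: taken from left to right as drawn, either one is a loss of carbon monoxide from a pyrrole-2,3-dione to an imidoylketene.

The acetoxy member and the 2-fluorophenyl member share one skeleton: a five-membered ring of one nitrogen and four carbons, with two neighbouring carbonyl groups, a methyl group on the nitrogen and a methyl ester on the ring carbon next to the ketone. That single molecule is the whole left-hand side of each reaction. The right-hand side of each holds two molecules: an open chain carrying the ketene and the imine, and carbon monoxide. The bond changes are the same in both members. N8-C1 and C1-C4 are gone on the right-hand side, so the ring is open. C1 and O6 stand alone there, with a triple bond between them. N8-C7 rises to a double bond, which gives the imine. C4-C10 rises to a double bond, which makes C4, still bearing O5, the ketene carbon. C10-C7 drops to a single bond. One group is changed, and it stands on C7: an acetoxy group, bound through its oxygen, in the acetoxy member, and a 2-fluorophenyl group, bound through a ring carbon, in the 2-fluorophenyl member. On the left-hand side C7 is the ring carbon between N8 and C10. On the right-hand side C7 is the imine carbon, still between N8 and C10. The changed group therefore sits directly on an atom whose bonds change, on both sides of each reaction.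

Gas phase and electronic energy are common to the four reaction energies; one definition serves both members: right-hand side less left-hand side, taken between the separate, relaxed molecules of the two sides; structures are not part of the comparison: reactants and products are those optimised at B3LYP-D3(BJ)/def2-SVP for both levels; two reaction energies within 1.0 kcal/mol of each other are too close to call; otherwise the more negative one is named as the lower.

For the reaction energy at B3LYP/def2-SVP the calculation returns 31.5 kcal/mol for the acetoxy member and 35.1 kcal/mol for the 2-fluorophenyl member, so that the acetoxy member lies 3.6 kcal/mol lower.

Taken at B3LYP-D3(BJ)/def2-SVP, the reaction energy is 35.4 kcal/mol in the acetoxy member's case and 39.1 kcal/mol in the 2-fluorophenyl member's, so that the acetoxy member lies 3.7 kcal/mol lower.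

The difference, the 2-fluorophenyl member's reaction energy less the acetoxy member's, is itself a reaction energy: that of a formal exchange, the 2-fluorophenyl member's reaction run forwards and the acetoxy member's run backwards.

The shifts from B3LYP/def2-SVP to B3LYP-D3(BJ)/def2-SVP are +3.9 kcal/mol (the acetoxy member) and +4.0 kcal/mol (the 2-fluorophenyl member); with its sign, the difference is +3.6 kcal/mol before and +3.7 kcal/mol after the change, 0.1 kcal/mol apart.

For 202 pairs from 139 reactions of the class, a reaction energy shifts by 3.9 kcal/mol in the median, a difference by 0.1 kcal/mol (sizes only); eight in ten differences change by 0.3 kcal/mol at most; of 155 pairs with a lower member at B3LYP/def2-SVP, that member is still the lower at B3LYP-D3(BJ)/def2-SVP in 148, the other one in none, and the call is too close in 7; that count includes this pair.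

Looking ahead to the next pair of this class, carry the difference at B3LYP/def2-SVP over unchanged; eight times out of ten the difference at B3LYP-D3(BJ)/def2-SVP lies within 0.3 kcal/mol of that; the ranking is kept in 148 of 155 ranked pairs; single reaction energies are shifted at least twice as much, 3.9 kcal/mol against 0.1 kcal/mol in the median; whether either level is right in itself, these counts do not say.

For this pair the rule is off by 0.1 kcal/mol, a miss within the 0.3 kcal/mol that covers eight pairs in ten; at B3LYP/def2-SVP as at B3LYP-D3(BJ)/def2-SVP, the lower reaction energy belongs to the acetoxy member.

How often such an estimate holds was counted on some computed cases of the class; for further cases it may hold less often.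

The reaction energies are better taken from ωB97M-V/def2-TZVP, which on the same geometries gives +25.0 kcal/mol for the acetoxy member and +28.4 kcal/mol for the 2-fluorophenyl member.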